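Study notes, drawing first: `[CH2:2]=[S+:6][O-:7].C/[CH:3]=[CH:8]\c1cc(F)cc(F)c1>>C[C@@H:3]1[CH2:2][S:6][O:7][C@@H:8]1c1cc(F)cc(F)c1`. On the alkene, C3 carries a methyl group and C8 carries a phenyl ring with two fluorine atoms, both meta to C8. On the other molecule, C2 is a methylene end.

The step drawn here, read from left to right, is a 1,3-dipolar cycloaddition of a sulfine (a thiocarbonyl oxide) to an alkene.

The sulfine is `[CH2:2]=[S+:6][O-:7]`: C2 is double-bonded to S6, S6 has a positive formal charge, and O7, singly bonded to S6, has a negative one. The alkene is `C/[CH:3]=[CH:8]\c1cc(F)cc(F)c1`, with C3 and C8 joined by the double bond and the methyl group and the aryl ring drawn cis across it. The product is `C[C@@H:3]1[CH2:2][S:6][O:7][C@@H:8]1c1cc(F)cc(F)c1`, one neutral molecule with no formal charges left, built on a five-membered ring of C2, S6, O7, C8 and C3. Two bonds form: C2-C3 joins the methylene end to the methyl-bearing carbon, and O7-C8 joins the oxygen to the aryl-bearing carbon. No drawn connection is gone outright; the change in the old bonds is one of order. C2-S6 drops to a single bond, and C3-C8 drops to a single bond. C3 and C8 are drawn as stereocentres in the product, and neither is one in the alkene.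

Energies, geometries and harmonic frequencies alike come from B3LYP-D3(BJ)/def2-SVP, gas phase; in this class two molecules become one; for both reaction energies the reactant side's energy is taken off the product side's: a difference between the separate, relaxed molecules of the two sides. This step has an electronic reaction energy of -44.7 kcal/mol; with zero-point energy it stands at -40.0 kcal/mol: a correction of +4.7 kcal/mol. Zero-point energy is what vibrations hold even at absolute zero; where two molecules join, part of their translation and rotation turns into new vibrations, which add to the product side's zero-point energy. Whatever the class, over 22,029 computed steps in which two molecules become one, the largest with 28 non-hydrogen atoms, +4.5 kcal/mol is the median correction, and from +3.4 kcal/mol to +5.6 kcal/mol lie four in five; without a class to go by, the estimate is the electronic reaction energy plus 4.5 kcal/mol, give or take 1.1 kcal/mol. That margin comes from the classes counted, most of them cycloadditions, and holds less often outside them. Among 512 counted steps of this class the median correction is +4.7 kcal/mol; +4.3 kcal/mol to +5.1 kcal/mol holds four in five; this step's own correction lies inside that range. The class's rule gives a further step's reaction energy with zero-point energy as its electronic reaction energy plus 4.7 kcal/mol, give or take 0.4 kcal/mol, as far as that range reaches from the median; both margins are on the correction between the two kinds of energy, neither on the level's own error. The coarser rule, worked on this step, gives -40.2 kcal/mol where the calculation has -40.0 kcal/mol: 0.2 kcal/mol apart, inside the coarser rule's margin of 1.1 kcal/mol. The class's rule on this step: -44.7 kcal/mol plus 4.7 kcal/mol gives -40.0 kcal/mol, which is the computed value to the tenth; here the class's rule comes nearer. The def2-SVP basis is too small for the bonds of oxidised sulfur. B3LYP-D3(BJ)/def2-SVP puts this step's electronic reaction energy too low: on the same geometries ωB97M-V/def2-TZVP gives -36.6 kcal/mol.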